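`C=C[N:4]=[N+:8]=[N-:6].CCOC[C:2]#[CH:1]>>C=C[n:4]1[n:8][n:6][cH:1][c:2]1COCC` and `C=CC[N:4]=[N+:8]=[N-:6].CCOC[C:2]#[CH:1]>>C=CC[n:4]1[n:8][n:6][cH:1][c:2]1COCC`. One class holds both reactions shown: taken from left to right as drawn, either one is a 1,3-dipolar cycloaddition of an azide to an alkyne.

Common to both: the left-hand side holds one alkyne, with hydrogen on C1 and an ethoxymethyl chain on C2, plus an organic azide whose nitrogen chain runs N4, N8, N6, with the plus charge on N8 and the minus charge on N6. The right-hand side is one molecule, a triazole whose ring of five atoms runs N4, N8, N6, C1, C2, and it carries no formal charges. New on the right: two bonds, N4-C2 and N6-C1. Gone from the left: the C2-C1 triple bond and the N4-N8 double bond as drawn; each of those atom pairs is now a pair of neighbours in the ring. The one changed group is the substituent on N4, and on both sides it sits directly on that atom, whose bonds change. In the vinyl member it is the vinyl group: a carbon of its double bond is bonded to N4. In the allyl member it is the allyl group: a methylene carbon is bonded to N4, and the double bond stands one atom further off. On the right-hand side, each group is on the ring nitrogen bonded to C2.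

The level B3LYP-D3(BJ)/def2-SVP and the gas phase are common to the four reaction energies; the same structures, optimised at B3LYP-D3(BJ)/def2-SVP, are used for both kinds of energy, and the harmonic frequencies come from that level; either member's reaction energy is a difference between the separate, relaxed molecules of the two sides: right-hand side less left-hand side; two reaction energies within 1.0 kcal/mol of each other are too close to call; otherwise the more negative one is named as the lower; free energy is meant at 298.15 K, with each molecule as an ideal gas at 1 atm; two molecules end as one in both reactions: translation and rotation are given up for vibration, a loss of entropy that the free energy counts and the electronic energy does not. The reaction energies in electronic energy are -74.7 kcal/mol (the vinyl member) and -79.2 kcal/mol (the allyl member); the allyl member's reaction energy is the lower of the two, by 4.5 kcal/mol. For the reaction energy in free energy the calculation returns -56.4 kcal/mol for the vinyl member and -60.1 kcal/mol for the allyl member: a difference of 3.7 kcal/mol, and the allyl member lies lower. The allyl member's reaction energy less the vinyl member's equals the energy of an exchange on paper, in which the allyl member's reaction runs forwards and the vinyl member's backwards. From electronic energy to free energy, +18.3 kcal/mol is the shift of the vinyl member's reaction energy and +19.1 kcal/mol that of the allyl member's; that takes the difference from -4.5 kcal/mol to -3.7 kcal/mol: a change of 0.8 kcal/mol. The count for this class covers 420 pairs built from 327 reactions: by size, reaction energies shift by 18.2 kcal/mol in the median and differences change by 0.4 kcal/mol; eight in ten differences change by no more than 0.8 kcal/mol; of 264 pairs with a lower member in electronic energy, that member is still the lower in free energy in 225, the other one in none, and the call is too close in 39; this pair was itself counted. On a further pair from this class, take the difference in free energy to be its value in electronic energy: within 0.8 kcal/mol of that value eight times out of ten; in 225 of the 264 ranked pairs the lower member stays the same; single reaction energies are shifted at least twice as much, 18.2 kcal/mol against 0.4 kcal/mol in the median; agreement between the two settings is counted; the accuracy of the harmonic treatment is a separate matter. This pair's own difference changes by 0.8 kcal/mol between the two settings, within the rule's 0.8 kcal/mol; the allyl member stays the lower member, in electronic energy and in free energy.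

How often such an estimate holds was counted on some computed cases of the class; for further cases it may hold less often.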